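In `CC[C:6]1=[C:3](OC)[CH2:8][S:7](=O)(=O)[CH2:5]1>>CC[C:6]([C:3](OC)=[CH2:8])=[CH2:5].O=[S:7]=O`, C3 bears a methoxy group and C6 bears an ethyl group, and these two carbons are joined by the double bond of the ring. C8 and C5 are methylene carbons, each with two hydrogens, and each is bonded to S7, which carries two oxo oxygens. C8 stands next to the methoxy-bearing C3, and C5 stands next to the ethyl-bearing C6. The two carbons attached to sulfur therefore have different neighbours. Reading round the ring gives C6, C3, C8, S7 and C5, five atoms in all, with C5 bonded back to C6. The step drawn here, read from left to right, is a cheletropic loss of sulfur dioxide from a 3-sulfolene to a diene.

Two bonds break in this step, C8-S7 and C5-S7, and both of them end at the same sulfur atom. S7 departs with its two oxygens as `O=S=O`, and its bonds to those oxygens stay in place as a pair of links in the small product. Three carbon-carbon bonds change their order on the way across the reaction arrow: C8-C3 rises to a double bond, C6-C5 rises to a double bond, and C3-C6 drops to a single bond. The chain of C8, C3, C6 and C5 stays connected in that sequence, and its four carbons become the four carbons of the diene `[CH2:5]=[C:6](CC)[C:3](=[CH2:8])OC`. In this diene, C8 and C5 are the two terminal methylene carbons, while C3 and C6 are the inner carbons. The methoxy group is still on C3 and the ethyl group is still on C6, and neither of these groups takes part in the bond changes as drawn. Each new double bond arises between atoms already bonded in the reactant, and no pair of atoms unconnected in the reactant becomes bonded. One ring molecule thus gives two open molecules. How far have the two breaking bonds come at the saddle point, and where does that place this step among its like?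

How far a bond has come means the share that it has made of its change in Wiberg bond order between the path's two ends; energies are electronic, at B3LYP-D3(BJ)/def2-SVP, in the gas phase, counted from the minimum at the reactant end of the path. 16.6 kcal/mol up to the saddle point, -5.1 kcal/mol from end to end of the path. The saddle point in numbers: C8-S7 2.09 Å (bond order 0.50) and C5-S7 2.37 Å (bond order 0.32). On the mean the two breaking bonds have come 48% of their way at the saddle point; the 408 steps of its class computed alike show a median of 54%, eight of ten between 50% and 58%: this step lies under the lower end of that span. Cut in two at their median reaction energy, +1.1 kcal/mol, these steps stand so: the half with the lower reaction energies has its saddle points at a median of 54%, the other half at 55%: within a point of each other: in this class the two halves do not part; this step is of the half with the lower reaction energies. Beside two other classes computed alike, from the most downhill on, each with its median reaction energy and the median of how far the bonds have come at its saddle points: 222 steps of the kind a diimide reduction of an alkene: -71.4 kcal/mol, 21%; 97 steps of the kind a transfer of two hydrogens from an amine borane to a carbonyl group: -15.3 kcal/mol, 38%; this step's own class, 408 steps: +1.1 kcal/mol, 54%. On a next step of this step's class allow for 4 points to either side of the class's median: eight of ten or more of its steps lie within that. On the same geometries the more reliable ωB97M-V/def2-TZVP gives this step a barrier of 30.9 kcal/mol and a reaction energy of +9.9 kcal/mol. In electronic energy the step is therefore uphill, not downhill. At ωB97M-V/def2-TZVP the median reaction energy for this step's class would be about +14 kcal/mol in place of +1.1 kcal/mol.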